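`[CH2:9]1[CH2:2][N:4]([CH3:6])[CH2:3][CH2:8][N:5]1[C:1]1=[N:7]C(C[C@H](N1)C(=O)Nc1cc(Cl)ccc1)=O`

Look first at what sits beside the moving ring: a methyl group, C6, on N4, and, on N5, the carbon C1 of a neighbouring ring, where C1 is doubly bonded to N7 and also bonded to a ring nitrogen bearing hydrogen. Here is the whole molecule: `[CH2:9]1[CH2:2][N:4]([CH3:6])[CH2:3][CH2:8][N:5]1[C:1]1=[N:7]C(C[C@H](N1)C(=O)Nc1cc(Cl)ccc1)=O`. The moving part is the ring C3-C8-N5-C9-C2-N4, with N4 and N5 facing each other across it and only hydrogens on its carbons. Around the neighbouring ring you pass a carbonyl beside N7, then a methylene, then a stereocentre, from which an amide leads out to a chlorinated benzene ring. Behind both energies and geometries stands OrbMol v2, a neural network potential. What happens to the moving ring, then? No bond forms or breaks: this is a piperazine ring leaving its chair. Which chair does it start from? The chair is the one in which C6 on N4 is axial. Which chair of the pair lies lower? Whether this chair is the lower of the two was not computed. Where does the ring go? The ring sets out as a chair and finishes as a boat-like form. How much does it pucker along the way? The total pucker of the ring reads 0.58 Å at the top, against 0.52 Å in the chair and 0.71 Å in the boat-like form. What does N5 do, folded or open? The total of the bond angles around N5 moves from about 355° through 360° at the top to about 360°. How does the neighbouring ring sit on N5? The tilt about N5-C1, counted from flat, measures about 5° at the top. The potential mimics ωB97M-V in def2-TZVPD. What does all this cost you? Numbers mean gas-phase electronic energy, measured from the starting minimum, unless said otherwise. The ring pays a climb of 5.1 kcal/mol in electronic energy to the saddle point, and this step carries a free energy barrier of 5.4 kcal/mol at 298 K (low modes treated after Grimme). The barrier belongs to one starting conformer. Counted from the start, the final form is 2.9 kcal/mol higher in electronic energy. The free energy of the step at 298 K comes to 1.9 kcal/mol. The boat-like form then faces a return barrier of 2.2 kcal/mol in electronic energy. The other chair lies beyond this step and was left out.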